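The forecaster could see the structures, the bonds that change, the level, the medium and the question put to it; it could see no number of the calculation. The reaction as drawn is `[cH:9]1[cH:8][c:5](NC2CCN(CC2)c2c(cc(-n3c(C)nc(cc3=O)C)cc2)Cl)cc(c1)C(F)(F)F.[CH3:6]>>c1c(C)nc(n(c1=O)-c1cc(c(N2CCC(N[C:5]3[C@H:8]([CH:9]=CC(C(F)(F)F)=C3)[CH3:6])CC2)cc1)Cl)C`. The change drawn is an attack of a small carbon radical at a carbon of a six-membered aromatic ring. In the substrate, C5 bears the amino nitrogen, and C8 is a ring CH between C5 and C9. The new bond is C8-C6, between that ring carbon and the methyl carbon. In the drawn product, C8 carries the methyl group and its hydrogen, the ring has two carbon-carbon double bonds, and C5 is the radical centre.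

The forecaster reasoned that the unpaired electron would spread over C5, C9 and the carbon bearing the trifluoromethyl group. It expected the amino nitrogen to donate its lone pair into that spin-bearing system. Part of this stabilisation should be felt at the saddle point. The forecaster thought that the trifluoromethyl group would offer slight stabilisation and make the ring a little more electron-poor. These effects should lower the barrier by a small amount relative to plain benzene. The forecaster reasoned that the ring would give up part of its aromatic character at an electronic cost. It expected a further cost in free energy from lost translational and rotational entropy, with two species becoming one. These two costs should yield its figure for the barrier. The forecaster assumed an exothermic step and expected an early transition state with the forming bond long.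

From here on, gas-phase free energy (298 K, 1 atm, Grimme's treatment of low modes) is meant, counted from the isolated molecules. OrbMol v2 (a neural network potential) provided both geometries and energies. The calculation gives the step an 18.1 kcal/mol barrier. The blind guess of 15.5 kcal/mol for the barrier came out 2.6 kcal/mol too low. Next comes a reaction energy that comes to -7.0 kcal/mol between the isolated, relaxed molecules of the two sides. A single initial conformer lies behind the barrier.

Now the geometry. The ring offers C5-C8 measuring 1.40 Å at the reactant end of the path and C8-C9 measuring 1.38 Å in the path's first minimum. Beside these stand C5-C8 measuring 1.42 Å at the transition state and C8-C9 measuring 1.40 Å in the transition state. The same two bonds then appear with C5-C8 at 1.51 Å at the end of the path and C8-C9 measuring 1.50 Å at the product end of the path. The bond to the methyl carbon appears with C8-C6 of length 1.54 Å at the path's product end and C8-C6 measuring 2.22 Å at the transition state. The guess of 2.27 Å for C8-C6 came out 0.05 Å too long. The potential approximates ωB97M-V with def2-TZVPD. A fit to DFT on steps of this kind raised the energy of the separated reactants by four tenths of a kcal/mol.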